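Start with what sits where in `C[CH2:6][S:7][S@:4](C1CC1)=[O:9]>>C[CH:6]=[S:7].C1CC1[S:4][OH:9]`. C6 carries a methyl group and the hydrogen H6, and it is bonded to S7. S7 is bonded to S4, which carries a cyclopropyl group and the doubly bonded oxygen O9. Which bonds must change? H6-O9 forms, H6-C6 breaks and S7-S4 breaks. C6-S7 rises to a double bond, and S4-O9 drops to a single bond.

As drawn, from left to right, this step is a syn elimination of a thiosulfinate over five centres, giving a thiocarbonyl compound and a sulfenic acid.

What would you expect from these structures alone? The forecaster pictured a cyclic transition state in which the weak sulfur-sulfur bond would stretch early. It reasoned that a sulfur-sulfur bond breaking here should make the barrier milder than a carbon-sulfur bond would. The forecaster reasoned that the bonds formed would not fully repay the bonds broken. It argued that the new oxygen-hydrogen bond and the new carbon-sulfur pi bond would both be weak. It thought the cyclopropyl group would act as a small alkyl group. The forecaster judged that one methyl group would offer limited help to the new double bond, so the step should be clearly uphill in electronic energy.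

So how high is the climb? Unless something else is named, an energy here is an electronic energy at ωB97M-V/def2-TZVP on geometries from B3LYP-D3(BJ)/def2-SVP in the gas phase and a barrier is counted from the reactant at its lowest located minimum. The calculation then gives a barrier of 31.4 kcal/mol above the reactant at its lowest located minimum, in electronic energy at ωB97M-V/def2-TZVP//B3LYP-D3(BJ)/def2-SVP in the gas phase.

The blind forecast of 27.0 kcal/mol for the barrier in electronic energy above the reactant at its lowest located minimum at ωB97M-V/def2-TZVP//B3LYP-D3(BJ)/def2-SVP in the gas phase lies 4.4 kcal/mol under the calculated value.

Does the number depend on where you start counting? The path has a minimum at its reactant end, and from there you get a barrier of 29.8 kcal/mol above the minimum at the reactant end of the path, in electronic energy at ωB97M-V/def2-TZVP//B3LYP-D3(BJ)/def2-SVP in the gas phase.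

Now keep the structures and change the method. Level after level on the same structures (the saddle point and the minima on both sides, from B3LYP-D3(BJ)/def2-SVP), the barrier in electronic energy above the reactant at its lowest located minimum in the gas phase reads 18.7 kcal/mol at B3LYP-D3(BJ)/def2-SVP, 22.8 kcal/mol at B3LYP-D3(BJ)/6-31G(d), 19.6 kcal/mol at PBE0-D3(BJ)/def2-SVP, 28.4 kcal/mol at PBE0-D3(BJ)/def2-TZVP and 31.4 kcal/mol at ωB97M-V/def2-TZVP. Take the changes one at a time, beginning with the basis set of the same functional. In electronic energy in the gas phase, the change from B3LYP-D3(BJ)/def2-SVP to B3LYP-D3(BJ)/6-31G(d)//B3LYP-D3(BJ)/def2-SVP raises the barrier, counted from the reactant at its lowest located minimum, by 4.1 kcal/mol. Now change the functional. In electronic energy in the gas phase, the change from B3LYP-D3(BJ)/def2-SVP to PBE0-D3(BJ)/def2-SVP//B3LYP-D3(BJ)/def2-SVP moves the barrier, counted from the reactant at its lowest located minimum, by 0.9 kcal/mol: the two values count as about the same. Now change the functional and the basis set together. In electronic energy in the gas phase, the change from B3LYP-D3(BJ)/def2-SVP to PBE0-D3(BJ)/def2-TZVP//B3LYP-D3(BJ)/def2-SVP raises the barrier, counted from the reactant at its lowest located minimum, by 9.7 kcal/mol.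

What happens once a continuum surrounds the molecules? The barrier, counted from the reactant at its lowest located minimum, rises by 1.6 kcal/mol on the way from the gas phase into a conductor-like polarizable continuum model of acetonitrile, at B3LYP-D3(BJ)/def2-SVP, in electronic energy. Next, the barrier, counted from the reactant at its lowest located minimum, moves by 0.9 kcal/mol on the way from the gas phase into the SMD (solvation model based on density) continuum model of acetonitrile, at B3LYP-D3(BJ)/def2-SVP, in electronic energy: the two values count as about the same. Then comes the other solvent, and the barrier, counted from the reactant at its lowest located minimum, moves by 0.8 kcal/mol on the way from the gas phase into a conductor-like polarizable continuum model of toluene, at B3LYP-D3(BJ)/def2-SVP, in electronic energy: the two values count as about the same. Finally, the barrier, counted from the reactant at its lowest located minimum, moves by 0.2 kcal/mol on the way from the gas phase into the SMD (solvation model based on density) continuum model of toluene, at B3LYP-D3(BJ)/def2-SVP, in electronic energy: the two values count as about the same.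

Where does the step lead? It ends with a reaction energy that comes to 9.1 kcal/mol between the minima at the two ends of the path, in electronic energy at B3LYP-D3(BJ)/def2-SVP in the gas phase. It also shows a reaction energy that comes to 16.0 kcal/mol between the minima at the two ends of the path, in electronic energy at ωB97M-V/def2-TZVP//B3LYP-D3(BJ)/def2-SVP in the gas phase. The two products give a reaction energy that comes to 21.8 kcal/mol between the separate, relaxed molecules of the two sides, in electronic energy at ωB97M-V/def2-TZVP//B3LYP-D3(BJ)/def2-SVP in the gas phase.

The blind forecast of 16.0 kcal/mol for the reaction energy in electronic energy between the separate, relaxed molecules of the two sides at ωB97M-V/def2-TZVP//B3LYP-D3(BJ)/def2-SVP in the gas phase lies 5.8 kcal/mol under the calculated value.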